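I start with what is drawn. The reactant is `CC(C)(C)C(=O)C(=O)NN`, with labels `C[C:1](C)(C)[C:8](=[O:9])[C:6](=O)NN`. C1 is the quaternary carbon of the tert-butyl group and carries three methyl groups. It is bonded to C8, the ketone carbon, which carries O9. C8 is bonded to C6, the second carbonyl carbon. C6 carries its own oxygen and the chain of two nitrogens.

Now the products: `[C-:8]#[O+:9]` and `C[C:1](C)(C)[C:6](=O)NN`. C8 and O9 go away as one small molecule. C1 ends up on C6. I write down the bond changes. C1-C6 forms. C1-C8 breaks. C8-C6 breaks. The three carbons C1, C8 and C6 make a ring of three atoms at the transition state. That is all the skeleton does.

What would one expect with no numbers at hand? The forecaster reasoned that a saturated alkyl group shifting between two neighbouring carbonyl carbons should be costly, since it would have to bridge the two carbons with no partner to ease the change. It thought that the nitrogen lone pair would make C6 a poor place for the incoming group, and it expected the tert-butyl group to migrate well enough to give some of that back. The forecaster pictured the shift as the hard part, so that C1-C6 would change before C8-C6. It expected the transition state to be central. It also expected a path in two stages, with the alkyl shift coming ahead of the expulsion of the small fragment.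

Now I walk the path. I fix my conventions: the level is B3LYP-D3(BJ)/def2-SVP in the gas phase and the energies are given in electronic energy, unless something else is named; a barrier is counted from the minimum at the reactant end of the path. And for the bonds: the bond orders are of Wiberg's kind, in the IAO basis.

I stop on the climb and look at all three carbon-carbon contacts of the ring. 26% into the stretch of the path in which the bonds change, the electronic energy at B3LYP-D3(BJ)/def2-SVP in the gas phase stands at 67.7 kcal/mol above the minimum at the reactant end of the path; C1-C6 is 2.32 Å long (bond order 0.14), C1-C8 is 2.10 Å long (0.48), C8-C6 is 1.42 Å long (1.07).

Where is the top? In the calculation the transition state comes at 46% of the stretch of the path in which the bonds change. The climb to it comes out as a 77.2 kcal/mol barrier in electronic energy above the minimum at the reactant end of the path at B3LYP-D3(BJ)/def2-SVP in the gas phase. A second energy on the same geometry gives an 80.4 kcal/mol barrier in electronic energy above the minimum at the reactant end of the path at ωB97M-V/def2-TZVP//B3LYP-D3(BJ)/def2-SVP in the gas phase. On the height, the blind forecast of 55.0 kcal/mol for the barrier in electronic energy above the minimum at the reactant end of the path at B3LYP-D3(BJ)/def2-SVP in the gas phase lies 22.2 kcal/mol under the calculated value. As for the place of the saddle point, the blind forecast that the transition state would be central does not hold: judged by how far the bond changes have come, the transition state is early.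

Next I go past the top. The thing to watch there is the link from C8 to C6, and beside it the new contact at C1. 74% into the stretch of the path in which the bonds change, the electronic energy at B3LYP-D3(BJ)/def2-SVP in the gas phase stands at 60.8 kcal/mol above the minimum at the reactant end of the path; C1-C6 is 1.81 Å long (bond order 0.71), C1-C8 is 2.57 Å long (0.08), C8-C6 is 1.82 Å long (0.43).

Do the two breaking bonds go one after the other? The computed answer is that along the path C1-C8 changes before C8-C6. I commit to that and move on to the forming bond.

The blind forecast that C1-C6 would change before C8-C6 along the path has the numbers leaning in its favour: the bond orders at both stops put C1-C6 ahead, though the lead is not wide enough on every measure for a firm call.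

One question is left: how many stages does this path have? Regarding its shape, the forecast that the path would run in two stages does not hold: the path has a single stage.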